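Look at what sits on the reacting atoms in `c1ccc([C:7]#[N+:2][S-:4])cc1.Fc1c(F)c(F)c([CH:9]=[CH2:1])c(F)c1F>>Fc1c(F)c(F)c([C@@H:9]2[C:7](c3ccccc3)=[N:2][S:4][CH2:1]2)c(F)c1F`. Partner A is `[S-:4][N+:2]#[C:7]c1ccccc1`, which bears N2, S4 and C7, and partner B is `[CH2:1]=[CH:9]c1c(F)c(F)c(F)c(F)c1F`, which bears C1 and C9. C7 carries a phenyl ring and is joined to N2, which is joined to S4, the end atom with the formal negative charge. C9 carries the pentafluorophenyl ring and one hydrogen, and C1 is a bare methylene end.

As drawn, from left to right, this step is a 1,3-dipolar cycloaddition of a nitrile sulfide to an alkene.

Two bonds form, C7-C9 and S4-C1. C9-C1 drops to a single bond, and C7-N2 drops to a double bond. The drawn product has a five-membered ring.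

What would a chemist predict from these structures alone? The forecaster reasoned that the pentafluorophenyl ring would pull electron density out of the vinyl group. It reasoned that the negatively charged sulfur would seek the unsubstituted carbon C1. The forecaster argued that a large soft sulfur would bond at long range early on the path. The bond from C7 to C9 was thought to lag behind, with the ring fluorines close to C9. The forecaster expected S4-C1 to be further along in bond order than C7-C9 at the transition state. It expected the S4-C1 distance to be slightly the longer of the two, because the finished sulfur-carbon bond should be the longer bond. The forecaster thought a reactive dipole and a small orbital gap to the alkene would keep the barrier down, and the cost of reaching C9 should stop it from going lower.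

Now the saddle point itself. The optimised structure has lengths of 2.27 Å for C7-C9 and 2.50 Å for S4-C1 at the transition state. The forecast of 2.30 Å for C7-C9 was 0.03 Å too long, which counts as a hit. On the sulfur side, the forecast of 2.45 Å for S4-C1 was 0.05 Å too short, which counts as a hit. For comparison, the ring carries C7-C9 at 1.54 Å at the product end of the path and S4-C1 at 1.85 Å.

The bond orders are of Wiberg's kind, in the IAO basis and the charges are IAO charges, at B3LYP-D3(BJ)/def2-SVP. How far have the new bonds come? The saddle point has a bond order of 0.28 for C7-C9 at the transition state and a bond order of 0.39 for S4-C1. C7-C9 has made 30% of its change in bond order, and S4-C1 has made 40% of its change in bond order. The blind forecast that S4-C1 would be further along than C7-C9 at the transition state has the numbers leaning in its favour: they put S4-C1 ahead, though not by enough on every measure for a firm call. The two bonds being given up stand at a bond order of 2.14 for C7-N2 at the transition state and a bond order of 1.51 for C9-C1. On average the two forming bonds stand at 35% of their change in bond order, and the transition state is early. Along the path the bonds change in one stage.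

Which partner gives electrons? Partner A has given up 0.10 e of charge at the transition state, and partner B has taken up 0.10 e of charge at the transition state. The frontier orbitals point the same way: the gap from the HOMO of partner B to the LUMO of partner A at B3LYP-D3(BJ)/def2-SVP, 5.0 eV, is larger than the gap from the HOMO of partner A to the LUMO of partner B at B3LYP-D3(BJ)/def2-SVP, 3.9 eV.

Next, the height of the step. What follows is electronic energy at ωB97M-V/def2-TZVP on geometries from B3LYP-D3(BJ)/def2-SVP in the gas phase, with each barrier counted from the complex of the two partners, wherever nothing else is named. The calculation arrives at a barrier that comes to 14.2 kcal/mol in electronic energy above the complex of the two partners at ωB97M-V/def2-TZVP//B3LYP-D3(BJ)/def2-SVP in the gas phase. The blind forecast of 11.0 kcal/mol for the barrier in electronic energy above the complex of the two partners at ωB97M-V/def2-TZVP//B3LYP-D3(BJ)/def2-SVP in the gas phase was 3.2 kcal/mol too low.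

A synthetic chemist will then ask about the solvent. At B3LYP-D3(BJ)/def2-SVP, in electronic energy, the SMD (solvation model based on density) continuum model of toluene in place of the gas phase raises the barrier, counted from the separated molecules, by 2.9 kcal/mol. At B3LYP-D3(BJ)/def2-SVP, in electronic energy, the SMD (solvation model based on density) continuum model of acetonitrile in place of the gas phase raises the barrier, counted from the separated molecules, by 3.0 kcal/mol.

Where does the step end? The ring closes with a reaction energy that comes to -40.7 kcal/mol in electronic energy between the minima at the two ends of the path at ωB97M-V/def2-TZVP//B3LYP-D3(BJ)/def2-SVP in the gas phase.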